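I begin with the ring in which the bonds change, and I read it off the drawing: `C=C/[CH:8]=[N+:6](/C)[O-:1].C[C:4](C)=[CH2:9]>>C=C[C@@H:8]1[N:6](C)[O:1][C:4](C)(C)[CH2:9]1`. At the saddle point the reacting atoms form a ring of five: O1, N6, C8, C9 and C4. As drawn, from left to right, this step is a 1,3-dipolar cycloaddition of a nitrone to an alkene.

Now the structures. C8 carries a vinyl group and is double-bonded to N6. N6 is positive and bears a methyl group and O1, which is negative. C4 carries two methyl groups and is double-bonded to C9, a methylene end. Two bonds must form: C8-C9 and O1-C4. C8-N6 drops to a single bond. C9-C4 drops to a single bond.

I fix the geometry next. The saddle point and the minima on both sides were optimised at B3LYP-D3(BJ)/def2-SVP. Every other level is a single point on those geometries. So I have two questions. How high is the barrier to closing this ring? How far does that number differ from level to level?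

One convention before any energy: energies are given in electronic energy at B3LYP-D3(BJ)/def2-SVP in the gas phase and a barrier is counted from the separated molecules, unless something else is named.

I take the shifts before the barriers. In the calculation, going from B3LYP-D3(BJ)/def2-SVP to M06-2X/6-311+G(d,p)//B3LYP-D3(BJ)/def2-SVP, in electronic energy in the gas phase, raises the barrier, counted from the separated molecules, by 3.1 kcal/mol. Next, going from B3LYP-D3(BJ)/def2-SVP to ωB97X-D/def2-SVP//B3LYP-D3(BJ)/def2-SVP, in electronic energy in the gas phase, raises the barrier, counted from the separated molecules, by 1.7 kcal/mol. For the last single point, going from B3LYP-D3(BJ)/def2-SVP to ωB97X-D/def2-TZVP//B3LYP-D3(BJ)/def2-SVP, in electronic energy in the gas phase, raises the barrier, counted from the separated molecules, by 6.9 kcal/mol.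

Now the barriers themselves, in the same order. My starting point is an 11.7 kcal/mol barrier at B3LYP-D3(BJ)/def2-SVP in the gas phase, in electronic energy, above the separated molecules. The first single point gives a 14.8 kcal/mol barrier at M06-2X/6-311+G(d,p)//B3LYP-D3(BJ)/def2-SVP in the gas phase, in electronic energy, above the separated molecules. The second brings a 13.4 kcal/mol barrier at ωB97X-D/def2-SVP//B3LYP-D3(BJ)/def2-SVP in the gas phase, in electronic energy, above the separated molecules. The third brings an 18.6 kcal/mol barrier at ωB97X-D/def2-TZVP//B3LYP-D3(BJ)/def2-SVP in the gas phase, in electronic energy, above the separated molecules.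

One question is left. Where does the product lie against the two reactants? I begin again at the geometry's own level, with a reaction energy of -25.9 kcal/mol at B3LYP-D3(BJ)/def2-SVP in the gas phase, in electronic energy, between the separate, relaxed molecules of the two sides. The first single point yields a reaction energy of -32.9 kcal/mol at M06-2X/6-311+G(d,p)//B3LYP-D3(BJ)/def2-SVP in the gas phase, in electronic energy, between the separate, relaxed molecules of the two sides. The second yields a reaction energy of -33.9 kcal/mol at ωB97X-D/def2-SVP//B3LYP-D3(BJ)/def2-SVP in the gas phase, in electronic energy, between the separate, relaxed molecules of the two sides. The third yields a reaction energy of -28.2 kcal/mol at ωB97X-D/def2-TZVP//B3LYP-D3(BJ)/def2-SVP in the gas phase, in electronic energy, between the separate, relaxed molecules of the two sides.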